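`Fc1cccc([C:8]#[N+:6][O-:5])c1.CCO[C:1]#[CH:7]>>CCO[c:1]1[c:8](-c2cccc(F)c2)[n:6][o:5][cH:7]1`

`Fc1cccc([C:8]#[N+:6][O-:5])c1.FC(F)(F)[C:1]#[CH:7]>>Fc1cccc(-[c:8]2[n:6][o:5][cH:7][c:1]2C(F)(F)F)c1`

The two reactions drawn here belong to one class: read from left to right, each is a 1,3-dipolar cycloaddition of a nitrile oxide to an alkyne.

Same in the ethoxy member and the trifluoromethyl member: the nitrile oxide. It is a benzene ring with one fluorine and, meta to that fluorine, the chain C8, N6, O5. C8 is triple-bonded to N6, N6 has the formal plus charge and O5 the formal minus charge. The partner is a terminal alkyne in each member, with C1-C7 as its triple bond and a hydrogen on C7.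

Bond changes, told once for both: two bonds form, C8-C1 and O5-C7. The two ends of the chain thus attach to the two alkyne carbons, and no bond is drawn as breaking. C8-N6 and C1-C7, each triple in the reactants as drawn, are ring bonds in the product, and the formal charges on N6 and O5 are gone.

One group is changed, and it sits directly on C1, an atom that gains a bond. In the ethoxy member, C1 carries the oxygen of an ethoxy group. In the trifluoromethyl member, C1 carries the carbon of a trifluoromethyl group.

Products: each is an isoxazole, a ring of five atoms made up of O5, N6, C8, C1 and C7. Each has the fluorinated benzene ring on C8, and each keeps its member's group on C1.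

No structure is optimised anew for either level: the geometries are those of B3LYP-D3(BJ)/def2-SVP; all barriers here are electronic energies in the gas phase; the zero of both barriers is the separated molecules; which barrier is the lower is said only for gaps over 1.0 kcal/mol.

At B3LYP-D3(BJ)/def2-SVP the calculation gives 11.2 kcal/mol for the ethoxy member and 7.2 kcal/mol for the trifluoromethyl member; between the two lies a gap of 4.0 kcal/mol, the trifluoromethyl member being the lower.

The ethoxy member's barrier stands at 16.0 kcal/mol and the trifluoromethyl member's at 11.0 kcal/mol at ωB97M-V/def2-TZVP; the gap is 5.0 kcal/mol, and the lower barrier is the trifluoromethyl member's.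

Set against B3LYP-D3(BJ)/def2-SVP, ωB97M-V/def2-TZVP moves the ethoxy member's barrier by +4.8 kcal/mol and the trifluoromethyl member's by +3.8 kcal/mol; the gap between the two, counted as the trifluoromethyl member's barrier less the ethoxy member's, changes from -4.0 kcal/mol to -5.0 kcal/mol, by 1.0 kcal/mol.

Taking the counted pairs of the class together, 182 pairs of 139 reactions, a single barrier moves by a median of 4.2 kcal/mol, the gap of a pair by a median of 0.3 kcal/mol, signs left aside; eight of ten gaps stay within 0.8 kcal/mol; of the 99 pairs whose gap is called at B3LYP-D3(BJ)/def2-SVP, the order at ωB97M-V/def2-TZVP is the same in 88, the reverse in none and too close to call in 11; this pair is one of those counted.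

With a further pair of the class in view, the estimate of the gap at ωB97M-V/def2-TZVP is the gap at B3LYP-D3(BJ)/def2-SVP, to within 0.8 kcal/mol in eight cases of ten; a single barrier is another matter: its median move, 4.2 kcal/mol, is at least twice the gap's, 0.3 kcal/mol; these numbers leave aside how near either level comes to the truth.

This pair's gap moves by 1.0 kcal/mol, beyond the allowance of 0.8 kcal/mol; and the order stands: the lower barrier is the trifluoromethyl member's at B3LYP-D3(BJ)/def2-SVP and at ωB97M-V/def2-TZVP.

How often such an estimate holds was counted on some computed cases of the class; for further cases it may hold less often.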